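`COC(=O)[N-:1]/[N+:6](C)=[N:2]/C.c1coc([C:3]#[CH:8])c1`

Look at the five atoms N1, N6, N2, C3 and C8, the ring in which the bonds change, and read the step as drawn: `COC(=O)[N-:1]/[N+:6](C)=[N:2]/C.c1coc([C:3]#[CH:8])c1>>COC(=O)[N:1]1[N:6](C)[N:2](C)[C:3](c2ccco2)=[CH:8]1`. As drawn, from left to right, this step is a 1,3-dipolar cycloaddition of an azimine to an alkyne.

What do you have on the left? The azimine is a chain of three nitrogens. N1 carries the formal negative charge and the methoxycarbonyl group, N6 carries the formal positive charge and a methyl group, and N2 carries a methyl group and is drawn with a double bond to N6. Its partner is a furan with a terminal alkyne on the carbon beside the ring oxygen: C3 is the alkyne carbon bonded to the furan, C8 is the alkyne carbon that bears the hydrogen, and C3-C8 is drawn as a triple bond.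

And on the right? You find one neutral molecule, built on a five-membered ring of three nitrogens and two carbons. Which bonds are new? N2-C3 forms and N1-C8 forms, and each joins an end of the nitrogen chain to an alkyne carbon. Which bonds are gone? None breaks outright: N2-N6 drops to a single bond, and C3-C8 drops to a double bond. The formal charges on N1 and N6 are gone from the drawing. Which ends are paired? The methyl-bearing N2 meets the furan-bearing C3, and N1, with its methoxycarbonyl group, meets C8, with its hydrogen.

The class is one in which two molecules become one; a single level serves throughout, B3LYP-D3(BJ)/def2-SVP in the gas phase, for geometries and harmonic frequencies too; both reaction energies are taken between the separate, relaxed molecules of the two sides, the reactant side's energy being taken off the product side's; free energies are for ideal gases at 298.15 K, each species at 1 atm. For this step the calculation gives a reaction energy of -67.0 kcal/mol in electronic energy and of -49.3 kcal/mol in free energy: its correction is +17.7 kcal/mol. Two molecules end as one, so free motion has turned into vibration: the entropy term alone comes to +14.5 kcal/mol; zero-point energy and thermal enthalpy make up the other +3.2 kcal/mol of the correction. Over all 22,021 computed steps in which two molecules become one, whatever their class, none larger than 28 non-hydrogen atoms, the median correction is +18.1 kcal/mol, four in five from +16.1 kcal/mol to +19.7 kcal/mol; without a class to go by, the estimate is the electronic reaction energy plus 18.1 kcal/mol, give or take 2.0 kcal/mol. That margin comes from the classes counted, most of them cycloadditions, and does not hold for every class: many steps that join two molecules add only about 15 kcal/mol. The 413 steps counted for this class have their median correction at +17.3 kcal/mol, and four in five of the corrections lie between +15.5 kcal/mol and +18.9 kcal/mol; the step told here stands inside that range. The class's rule gives a further step's reaction energy in free energy as its electronic reaction energy plus 17.3 kcal/mol, give or take 1.8 kcal/mol, as far as that range reaches from the median; both margins are on the correction between the two kinds of energy, neither on the level's own error. This step by the coarser rule: -48.9 kcal/mol, against -49.3 kcal/mol from the calculation, a gap of 0.4 kcal/mol, inside that rule's margin of 2.0 kcal/mol. By the class's median, -67.0 kcal/mol plus 17.3 kcal/mol, the estimate for this step is -49.7 kcal/mol: a gap of 0.4 kcal/mol to the computed -49.3 kcal/mol, inside the class's margin of 1.8 kcal/mol; on this step neither rule is the closer.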